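How high is the barrier when this alcohol passes two hydrogens to this imine, and how far does that figure differ from one surrounding to another?

Start with the drawing: `Fc1cc(F)cc([CH2:3][OH:5])c1.C/[CH:9]=[N:7]/C>>Fc1cc(F)cc([CH:3]=[O:5])c1.C[CH2:9][NH:7]C`. On the left, C3 is a methylene carbon. It carries the hydroxyl group made of O5 and H5, the named hydrogen H3, a second hydrogen that stays where it is, and a benzene ring. That ring bears two fluorine atoms, each meta to the ring carbon that holds C3, and neither fluorine is bonded to a reacting atom. In the partner, C9 carries a methyl group and one hydrogen and is double-bonded to N7. N7 carries the other methyl group and has no hydrogen at all.

Now read across the arrow. On the right, C3 is double-bonded to O5 in an aldehyde, and O5 has no hydrogen left. C9 has become a methylene carbon that carries the former H3, and N7 now carries the former H5 in a secondary amine. So the alcohol gives up two hydrogens and the imine takes them up: H3 passes from carbon to carbon, C3 to C9, and H5 passes from oxygen to nitrogen, O5 to N7. The two hydrogens leave neighbouring atoms and arrive on neighbouring atoms. Two bonds break and two bonds form, all in the same step. No formal charge appears on any of the four species as drawn. What the drawing cannot tell you is the cost of reaching the saddle point of this step.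

No structure was relaxed in a solvent: each number there rests on single points at the gas-phase geometries and is set against the gas phase; energies are electronic, at B3LYP-D3(BJ)/def2-SVP, the barrier counted from the complex of the two partners; 0.5 kcal/mol or less counts as about the same. For this transfer of two hydrogens, the calculation gives a barrier of 31.9 kcal/mol in the gas phase. For acetonitrile, the conductor-like model lowers the barrier by 1.6 kcal/mol; SMD lowers it by 1.8 kcal/mol. For toluene, the conductor-like model lowers the barrier by 0.8 kcal/mol; SMD lowers it by 0.8 kcal/mol. Acetonitrile leaves the barrier 0.8 kcal/mol below where toluene leaves it, both in the conductor-like model. In the drawing, the ring, its two fluorine atoms and both methyl groups stand unchanged on the two sides of the arrow. The charges are IAO charges. The named atoms are H5 and H3, the two hydrogens that move, C3 and O5 of the alcohol, and C9 and N7 of the imine; at them H3-C3 and O5-H5 break, H3-C9 and H5-N7 form, C3-O5 rises to a double bond and C9-N7 drops to a single bond. The named atoms bear about as much charge, whatever its sign, at the transition state as at the reactant end of the path. Take 100 steps computed alike whose named atoms bear about as much charge, signs aside, at the transition state: acetonitrile in the conductor-like model lowers the barrier in 47 of them, leaves it about the same in 35 and raises it in 18; this step is among the 47 with the lower barrier; in SMD acetonitrile lowers this step's barrier.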